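`C/[CH:13]=[C:6](\O)[C:2](=[O:7])[O:8]N` starts the first reaction, and `N[c:9]1[nH]c(O)[cH:3][cH:11]1` starts the second reaction. I read them one at a time.

I take the open chain. There is no ring in it. A methyl group sits on C13. C13 also carries one hydrogen and is double-bonded to C6. C6 bears a hydroxyl group, which makes this end an enol. C6 is single-bonded to C2. C2 is a carbonyl carbon, with O7 double-bonded to it. The other oxygen on C2 is O8, and O8 carries an amino group. I call the whole end an aminooxy ester. I count the bonds to hydrogen: three in the methyl group, one on C13, one in the hydroxyl group, two in the amino group. Seven.

Now the product side: `C[C@@H:13]([O:8]N)[C:6](O)=[C:2]=[O:7]`. I go atom by atom. O8 has left C2 and sits on C13, still holding its amino group. I commit. C13-O8 forms. C2-O8 breaks. C6-C13 drops to a single bond. C2-C6 rises to a double bond. C13 ends with four single bonds: to the methyl group, to its hydrogen, to O8 and to C6. The drawing marks it as a stereocentre. C2 ends with two double bonds, one to C6 and one to O7. That is a ketene, and C6 keeps its hydroxyl group. At the saddle point C13, C6, C2 and O8 close a ring of four, and O7 stays outside it. Every hydrogen stays on the atom where it started.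

I turn to the other molecule. It is a ring of five atoms, a pyrrole: four carbons and one nitrogen, and the nitrogen bears a hydrogen. C9 stands next to the nitrogen and carries an amino group. The carbon on the nitrogen's other side carries a hydroxyl group and has no label. C3 stands next to that carbon and carries a hydrogen. C11 lies between C3 and C9 and carries H11. I count again: two bonds to hydrogen in the amino group, one on the ring nitrogen, one in the hydroxyl group, one on C3, one on C11. Six.

Its product is `N[C@@H:9]1N[C+](O)[CH:3]=[C-:11]1`. H11 has gone from C11 to the neighbouring C9. I commit again. C9-H11 forms. C11-H11 breaks. C9-C11 drops to a single bond. C11-C3 rises to a double bond. C9 ends with four single bonds: to the amino group, to the former H11, to the ring nitrogen and to C11. It too is drawn as a stereocentre. C11 has no hydrogen left and is drawn with a formal negative charge. The unlabelled carbon with the hydroxyl group is drawn with a formal positive charge. The ring of five is kept. At the saddle point C9, C11 and H11 close a ring of three, and C3 stays outside it.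

Now the likenesses. Each molecule carries an amino group and a hydroxyl group. In each, something migrates within the molecule: one bond forms, one bond breaks, and the double bonds rearrange around the move. Each ends with a new stereocentre. Now the contrasts. One molecule is a chain, the other a ring. One moves an oxygen with its amino group from one end of a three-carbon stretch to the other. The other moves a bare hydrogen between neighbours. One ends as a neutral ketene, the other with two formal charges in the drawing.

Sorting the two by what moves, one or more of the bonds that form or break in the second reaction end at a hydrogen atom, in the first reaction none does; both start from one molecule and end as one.

All barriers here stand at ωB97M-V/def2-TZVP on geometries from B3LYP-D3(BJ)/def2-SVP in the gas phase; each barrier is counted from the minimum at the reactant end of the path. Zero-point and thermal terms come from a frequency calculation at B3LYP-D3(BJ)/def2-SVP, at 298.15 K. From electronic energy to free energy, the first reaction's barrier in kcal/mol reads 67.5 (electronic energy), 65.6 (zero-point energy added), 65.3 (enthalpy), 66.9 (free energy, harmonic, 1 atm), 66.3 (free energy, low modes after Grimme, 1 M). For the second reaction, in kcal/mol: 65.8 in electronic energy, 63.3 with zero-point energy, 62.8 as an enthalpy, 64.3 as a free energy (harmonic, 1 atm), 63.9 as a free energy (low modes after Grimme, 1 M). From 1 atm to 1 M neither free-energy barrier moves: in each reaction one species becomes one saddle point. The low modes' treatment after Grimme moves the first reaction's barrier by about -0.5 and the second's by about -0.4 kcal/mol in the last step, apart from the standard state.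

With the aminooxy shift set beside the hydrogen shift, the first reaction's barrier less the second's is +1.7 kcal/mol in electronic energy and +2.4 kcal/mol in free energy (low modes after Grimme, 1 M): the gap moves by no more than 1.0 kcal/mol. For the oxygen that walks from the carbonyl carbon to the chain end, the first reaction's zero-point step, -1.9 kcal/mol, lies between the first and the last tenth of the 2,894 reactions from one molecule with no hydrogen among the atoms whose bonds form or break, whose changing bonds close a ring of four: median -1.9, first and last tenth -3.3 and -0.8 kcal/mol. The hydrogen shift has its own family: among the 830 reactions from one molecule, where a hydrogen goes from carbon to carbon, the zero-point step has a median of -3.7 and its first and last tenth at -5.2 and -2.7 kcal/mol: the second reaction's, -2.5 kcal/mol, lies above the last. Side by side again, adding zero-point energy moves the second reaction's barrier by -2.5 and the first reaction's by -1.9 kcal/mol: the second reaction's step is the lower by 0.6 kcal/mol. I go back to my counts of bonds to hydrogen, and above 2,500 cm-1 the first reaction has seven modes in the reactant and seven at the saddle point, the second six and five; in both the first count equals the number of bonds to hydrogen atoms. With C11-H11 the bond that breaks in the pyrrole, the modes above 2,500 cm-1 move the first reaction's barrier by -0.2 and the second's by -4.7 kcal/mol: the second reaction's part is the lower by 4.5 kcal/mol; all other modes together move the first's by -1.7 and the second's by +2.2 kcal/mol. For a pair like mine, an oxygen shift beside a hydrogen shift, the zero-point step is the lower where a hydrogen is among the atoms whose bonds form or break, as in 79 of 100 pairs of this kind. The modes above 2,500 cm-1 are the stretches of the bonds to hydrogen; in the second reaction the hydrogen whose bond breaks has no such stretch at the saddle point, and that stretch's zero-point energy comes off the barrier.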